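Look at the reactant `[H]/N=[C:5](\N)[CH:9](O)[CH2:7][NH2:2]` and ask what a forecaster who sees only the drawing thinks first. The forecaster pictured the lone pair on N2 reaching for C5. The forecaster reasoned that C5 would be electrophilic, since it stands between an imine nitrogen and an amino group. The forecaster thought that the hydroxyl group on C9 would help the leaving carbon fragment. Against these helps the forecaster argued that a four-membered arrangement would give poor orbital overlap, and that the two sigma bonds to be given up should be ordinary strong ones. From this balance the forecaster concluded that the barrier should be of the kind that four-centre rearrangements ask for.

What did it say about the geometry? The forecaster expected the new bond from C5 to N2 to be still long, since a trigonal carbon would have to pyramidalise only partly. It reasoned that the carbon-carbon bond from C9 to C5 should be stretched but not severed. The forecaster judged bond making and bond breaking to be in rough balance, and it thought the transition state would therefore be central.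

Before any number, read the drawing yourself. C5-N2 forms. C9-C5 breaks, and C7-N2 breaks. The products are `O[CH:9]=[CH2:7]` and `N=[C:5](N)[NH2:2]`, and C9-C7 rises to a double bond. At the transition state the reacting atoms C5, C9, C7 and N2 form a ring of four atoms.

The saddle point and the energies are the RGD1 data set's: electronic energies at B3LYP-D3/TZVP in the gas phase, each side as the set optimised it, each molecule on its own. The set assigned the saddle point to this reaction with a trained classifier and reports no path followed from it at a DFT level. Bond orders (Wiberg, IAO basis) and IAO charges are ours, at B3LYP-D3(BJ)/def2-SVP on the set's geometries.

How close has N2 come to C5? The optimised saddle point has C5-N2 at 1.53 Å at the transition state, with a bond order of 0.86 for C5-N2. On this distance: the forecast of 1.90 Å for C5-N2 is 0.37 Å longer than the calculated value.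

Now the carbon-carbon bond that is given up. Here you find C9-C5 at 1.89 Å. The forecast of 2.00 Å for C9-C5 is 0.11 Å longer than the calculated value and counts as a hit.

The other breaking bond completes the ring, and the calculation shows C7-N2 at 1.99 Å. Set its bond order beside that of its neighbour: the bond order of C9-C5 at the transition state, 0.49, and that of C7-N2, 0.45, are about the same. The bond between the two carbons of the enol has a bond order of 1.25 for C9-C7 at the transition state.

How far has each bond come? In shares of the change, C5-N2 has made 75% of its change in bond order, while C9-C5 has made 48% of its change in bond order. For the third, C7-N2 has made 56% of its change in bond order. Bond making thus runs ahead of bond breaking, where the forecaster had expected a rough balance. Averaged, the three forming and breaking bonds have made 60% of their change in bond order on average. As to where the saddle point stands between the two sides, the blind forecast that the transition state would be central holds: the transition state is central.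

That leaves the energies. The computed balance between the two sides is a reaction energy that comes to 15.2 kcal/mol. For the way back there is a reverse barrier of 60.3 kcal/mol above the separate products. And how high is the forward climb? The calculation finds a barrier above the reactant that comes to 75.5 kcal/mol. Against that height, the blind forecast of 48.0 kcal/mol for the barrier lies 27.5 kcal/mol under the calculated value.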